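Amino groups sit on two of the four reacting carbons in `N[c:1]1[cH:4][c:6](N)[nH][cH:3]1>>N[C:1]1=[CH:4][C@@:6]2(N)N[C@@H:3]12`: one on C1 and one on C6, while the ring nitrogen with its hydrogen stands next to C6 and C3. This step is classed by the bonds that change in it: a carbon-carbon bond forms, an aromatic carbon-carbon bond becomes a double bond, two aromatic carbon-carbon bonds become single bonds and two aromatic carbon-nitrogen bonds become single bonds; the other members are steps that start from one molecule, taken from two public data sets and computed anew, that share this pattern. The class takes in which changing bonds share an atom and leaves out all else in a structure; in size the members go up to 9 non-hydrogen atoms.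

What is the starting molecule? It is a pyrrole, a five-membered aromatic ring of four carbons and one nitrogen, which runs C1, C4, C6, the nitrogen, C3 and back to C1. C3 and C4 carry one hydrogen each. Reactant and product are isomers: one molecule reacts, and no atom is gained or lost.

Which bonds change? C6-C3 forms, a new bond between the two carbons that flank the nitrogen. C6-C4 drops to a single bond, C1-C3 drops to a single bond, and C1-C4 rises to a double bond.

What is new in the product? The new bond is shared by two new rings: a three-membered ring of C6, C3 and the nitrogen, and a four-membered ring of C1, C4, C6 and C3. C6 now bears its amino group, the nitrogen and two ring carbons; C3 bears a hydrogen, the nitrogen and two ring carbons. Both are stereocentres as drawn. C1 and C4 now form the double bond of the four-membered ring, with the amino group on C1 and a hydrogen on C4.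

Geometries from B3LYP-D3(BJ)/def2-SVP; on them electronic energies in the gas phase, barriers from the minimum at the reactant end of the path. -2.7 kcal/mol: by so much this step's barrier moves from B3LYP-D3(BJ)/def2-SVP, 83.7 kcal/mol, to ωB97M-V/def2-TZVP, 81.0 kcal/mol. That move has a median of -2.7 kcal/mol in its class (60 steps computed alike) and runs from -3.5 kcal/mol to -1.8 kcal/mol in eight of ten: this step lies inside that span. What carries over to a next step computed alike is the barrier at B3LYP-D3(BJ)/def2-SVP plus the class's median, with an allowance of 0.9 kcal/mol, as an estimate of the barrier at ωB97M-V/def2-TZVP: eight of ten or more of the counted steps lay inside. If nothing is added, this step's barrier at B3LYP-D3(BJ)/def2-SVP is 2.7 kcal/mol off the one at ωB97M-V/def2-TZVP; the class's median added gives a sum of 81.0 kcal/mol, 0.0 kcal/mol away: within the allowance. This step is itself among the 60 steps counted.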